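Student: Given `N1(c2ncccc2C(=O)Nc2c([c:2]c(OC[CH:7]=[CH2:8])nc21)C)C1CC1>>O1c2nc3c(NC(c4cccnc4N3C3CC3)=O)c([c:2]2[CH2:8][CH:7]C1)C`, how do I reason through this step?

Tutor: Read the drawing atom by atom. C2 is a ring carbon with an open valence and no hydrogen. One ring neighbour of C2 carries the methyl group, and the other carries the oxygen of the allyl group. That oxygen is bonded to a methylene carbon, which is bonded to C7. C7 bears one hydrogen and is double-bonded to C8, the terminal methylene carbon.

Now look across the arrow. In the product, C2 is bonded to C8, and C7 carries the open valence. So C8-C2 forms, and C8-C7 becomes a single bond. The new ring holds C2, C8, C7, the methylene carbon, the oxygen and the ring carbon that bears this oxygen.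

Read left to right, the step is a six-membered ring closure by an aryl radical on an allyl group.

Two questions come from the drawing. How far apart are C8 and C2 in the transition state, and what does the double bond look like there? The double bond of the allyl group shows a C8-C7 length of 1.32 Å at the reactant end of the path. The optimised transition state has a C8-C2 separation of 2.31 Å in the transition structure and a C8-C7 distance of 1.35 Å in the transition state. The product geometry carries a C8-C2 length of 1.51 Å at the path's end and a C8-C7 distance of 1.48 Å at the path's product end.

How high does the barrier lie, then? For the energies, barriers start from the reactant-side minimum, in gas-phase electronic energy. The origin of energies and geometries is a neural network potential, OrbMol v2. The ring closure has a 6.2 kcal/mol barrier. And where does the step finish? The calculation places it at a reaction energy of -38.2 kcal/mol between the path's two minima. The path was followed from a single starting conformer. The potential mimics ωB97M-V in def2-TZVPD.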